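`FC(F)[C:9]#[N+:3][S-:4].N#CC[N:1]=[CH2:5]`

Which bonds have to be made and broken between C9 and N1, and between S4 and C5? Read them off the step as drawn: `FC(F)[C:9]#[N+:3][S-:4].N#CC[N:1]=[CH2:5]>>N#CC[N:1]1[C:9](C(F)F)=[N:3][S:4][CH2:5]1`. The step drawn here, read from left to right, is a 1,3-dipolar cycloaddition of a nitrile sulfide to an imine.

Start on the left with the nitrile sulfide `FC(F)[C:9]#[N+:3][S-:4]`. Its reacting chain runs from C9 through N3 to S4, with C9-N3 drawn as a triple bond, a formal plus charge on N3 and a formal minus charge on S4. What sits on C9? A difluoromethyl group. Now take the imine `[CH2:5]=[N:1]CC#N`. Here N1 and C5 share a double bond; C5 is a methylene end, and N1 carries a cyanomethyl group.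

What is new on the right? Two bonds form: C9-N1 joins the carbon end of the nitrile sulfide to the imine nitrogen, and S4-C5 joins its sulfur end to the methylene end. And what is gone? The drawing parts no pair of bonded atoms, but it does take away one bond from each of two multiple bonds. C9-N3 stands as a double bond on the right, and N1-C5 drops to a single bond. The formal charges on N3 and S4 are gone as well. The product `N#CC[N:1]1[CH2:5][S:4][N:3]=[C:9]1C(F)F` is a five-membered ring of one sulfur, two nitrogens and two carbons. In what order do you meet them? N1, C9, N3, S4, C5, and back to N1.

A reaction energy here is the product side's energy less the reactant side's, taken between the separate, relaxed molecules of the two sides; the geometries, the harmonic frequencies and the energies all come from one level, B3LYP-D3(BJ)/def2-SVP in the gas phase; throughout this class two molecules become one; each species counts as an ideal gas at 1 atm, 298.15 K. This step's reaction energy: -50.4 kcal/mol in electronic energy, -32.2 kcal/mol in free energy; the correction is +18.2 kcal/mol. +15.2 kcal/mol is the entropy term by itself: two freely moving molecules have become one, which trades translation and rotation for vibration; beside the entropy term stands +3.0 kcal/mol of zero-point energy and thermal enthalpy. Taking every class together, over 22,021 computed steps in which two molecules become one, none larger than 28 non-hydrogen atoms, the middle one of the corrections is +18.1 kcal/mol; four in five stay between +16.1 kcal/mol and +19.7 kcal/mol; where no class is known, add 18.1 kcal/mol to the electronic reaction energy and keep a margin of 2.0 kcal/mol. The margin is too narrow for some kinds of joining, though, whose correction is only about 15 kcal/mol. Narrowed to this class (69 counted steps) the median correction is +17.5 kcal/mol and four in five fall between +15.9 kcal/mol and +18.8 kcal/mol; the step told here stands inside that range. The reaction energy in free energy of a further step of this class is estimated by its electronic reaction energy plus 17.5 kcal/mol, the margin being 1.6 kcal/mol, that range's farthest reach from its median; such a margin covers the correction alone and says nothing of how accurate either reaction energy is. Here the rule by the count of molecules yields -32.3 kcal/mol and the calculation -32.2 kcal/mol: a gap of 0.1 kcal/mol, inside that rule's margin of 2.0 kcal/mol. By the class's rule the estimate is -50.4 kcal/mol plus 17.5 kcal/mol, or -32.9 kcal/mol: a gap of 0.7 kcal/mol to the computed -32.2 kcal/mol, inside that rule's margin of 1.6 kcal/mol; here the coarser rule comes nearer.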